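What happens when these two ketenes meet, and how high is the barrier on the way?

Begin with the groups, which the reaction as drawn puts in plain view: `CO[CH:7]=[C:3]=O.COC(C)=[C:1]=[O:4]>>CO/C(C)=[C:1]1\[C@@H:7](OC)[C:3](=O)[O:4]1`. In `CO[CH:7]=[C:3]=O`, C7 carries a methoxy group and a hydrogen and is double-bonded to C3; C3 carries a doubly bonded oxygen and nothing else. In `COC(C)=[C:1]=[O:4]`, C1 is the central carbon of the ketene: O4 is double-bonded to it on one side, and on the other side it has a double bond to a carbon that carries a methoxy group and a methyl group. So the substituents of this ketene stand on the neighbour of C1, and the substituents of the other ketene stand on C7 itself.

Now read across to the product, `CO/C(C)=[C:1]1/[O:4][C:3](=O)[C@@H:7]1OC`. C7 is joined to C1 there, and C3 is joined to O4. Walk round from C1 through C7, C3 and O4 and you arrive back at C1, so a ring closes. That ring has four members, three carbons and one oxygen.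

The two ketenes give up different kinds of bond: one its carbon-carbon double bond, the other its carbon-oxygen double bond. C7-C1 and C3-O4 form. C7-C3 drops to a single bond, and C1-O4 drops to a single bond.

The rest of the drawing stays in place. C3 keeps its doubly bonded oxygen, so the ring carries a carbonyl group next to O4. C1 keeps its double bond to the carbon with the methoxy and methyl groups, and that double bond now stands outside the ring. C7 keeps its methoxy group and its hydrogen and now carries four different substituents.

Each number in a solvent rests on single points at the gas-phase geometries, in electronic energy at B3LYP-D3(BJ)/def2-SVP, and is set against the gas phase; the barrier is counted from the complex of the two partners; up to 0.5 kcal/mol counts as about the same. For this step the calculation finds a barrier of 10.3 kcal/mol in the gas phase. For acetonitrile, the conductor-like model lowers the barrier by 0.8 kcal/mol; SMD lowers it by 0.6 kcal/mol. For toluene, the conductor-like model lowers the barrier by 0.4 kcal/mol; SMD lowers it by 0.1 kcal/mol: both count as about the same as in the gas phase. Acetonitrile and toluene leave the barrier about where the other does, 0.4 kcal/mol apart, both in the conductor-like model. By charge is meant the IAO charge. The labelled atoms are C7 and C3 of the ketene with the hydrogen and C1 and O4 of the other ketene; at them C7-C1 and C3-O4 form, C7-C3 drops to a single bond, and C1-O4 drops to a single bond. The labelled atoms bear about as much charge, whatever its sign, at the transition state as at the reactant end of the path. Of every 100 steps computed alike whose labelled atoms bear about as much charge, signs aside, at the transition state, acetonitrile in the conductor-like model lowers the barrier in 51, leaves it about the same in 33 and raises it in 16: this step is one of the 51 with the lower barrier; in SMD acetonitrile lowers this step's barrier.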